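In `O=C1C=C(Br)C(=O)[CH:4]=[CH:7]1`, a bromobenzoquinone, C4 and C7 are the two ends of one ring double bond. Each carries one hydrogen and is bonded to a ring carbonyl carbon. The bromine is on the other ring double bond, on the carbon next to the carbonyl carbon that holds C4. The partner is peracetic acid, `C[C:2](=[O:3])[O:10][OH:1]`: C2 bears a methyl group, is double-bonded to O3 and single-bonded to O10, and O10 is bonded to O1, which carries H1. The whole step as drawn: `O=C1C=C(Br)C(=O)[CH:4]=[CH:7]1.C[C:2](=[O:3])[O:10][OH:1]>>O=C1C=C(Br)C(=O)[C@@H:4]2[C@H:7]1[O:1]2.C[C:2]([OH:3])=[O:10]`. As drawn, from left to right, this step is an epoxidation of an alkene by a peracid (the Prilezhaev reaction).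

On the product side stand the epoxide `O=C1C=C(Br)C(=O)[C@@H:4]2[C@H:7]1[O:1]2` and acetic acid, `C[C:2]([OH:3])=[O:10]`. O1 leaves O10, and O1-O10 breaks. C7-O1 and C4-O1 are the new bonds that close the epoxide ring of C4, C7 and O1. C7-C4 drops to a single bond. C4 and C7 now each hold O1, one hydrogen and a ring carbonyl carbon, and both are ring-fusion carbons. O1-H1 breaks too: H1 passes from O1 to O3, and H1-O3 is a new bond. C2-O3 drops to a single bond, and O10-C2 rises to a double bond. O3 is now the hydroxyl oxygen of the acid, O10 its carbonyl oxygen.

Reaction energies are differences between the separate, relaxed molecules of the two sides; both levels are run on one set of geometries, from B3LYP-D3(BJ)/def2-SVP; the comparison is of electronic energies in the gas phase. The reaction energy of this step is -46.9 kcal/mol at M06-2X/def2-TZVP, -43.7 kcal/mol at ωB97M-V/def2-TZVP: a shift of +3.2 kcal/mol. Within the class, over 503 counted steps, the same change of level shifts the reaction energy by +3.1 kcal/mol in the median, by +2.5 kcal/mol to +3.8 kcal/mol in eight of ten; among those counted, this step lies inside that span. As to a further step of the class, add 3.1 kcal/mol to its reaction energy at M06-2X/def2-TZVP to estimate the one at ωB97M-V/def2-TZVP; the margin is 0.7 kcal/mol, as far as that span reaches from the median; such a margin covers the move from one level to the other and says nothing of the error left at the second. This step by the rule: -46.9 kcal/mol plus 3.1 kcal/mol comes to -43.8 kcal/mol, where ωB97M-V/def2-TZVP gives -43.7 kcal/mol, 0.1 kcal/mol away, inside the margin.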